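In `Br[c:6]1[cH:9][cH:4]o[cH:1]1.O=[N+]([O-])[CH:7]=[CH2:2]>>O=[N+]([O-])[C@H:7]1[C@@H:1]2O[C@@H:4]([CH:9]=[C:6]2Br)[CH2:2]1` the five-membered ring of `Br[c:6]1[cH:9][cH:4]o[cH:1]1` meets `[CH2:2]=[CH:7][N+](=O)[O-]`. Two bonds form, C4-C2 and C1-C7. C7 bears the nitro group, and C2 is the methylene end. The shape of the transition state is endo in both members, with the reacting atoms in a ring of six.

What is changed? Only the group on C6: bromine in the bromo member, a cyano group in the cyano member, whose ring partner is `N#C[c:6]1[cH:9][cH:4]o[cH:1]1`. C6 forms no new bond itself. It is joined directly to C1, one end of C1-C7, while C4 sits on the other side of the ring oxygen.

What would one expect from the structures alone? The forecaster reasoned that the cyano group would pull electron density out of the ring and away from the neighbouring C1. It also thought, mistakenly, that the cyano group's conjugation with the ring would be given up on the way to the adduct; the ring loses its aromaticity, but the group stays conjugated with the C6-C9 double bond. Bromine was expected to disturb the ring only weakly. The forecaster therefore expected the bromo member to have the lower barrier.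

A word on the energies: unless something else is named, an energy here is an electronic energy at ωB97M-V/def2-TZVP on geometries from B3LYP-D3(BJ)/def2-SVP in the gas phase, and a barrier is counted from the separated molecules. The blind forecast that the bromo member would have the lower barrier holds: the barrier in electronic energy above the separated molecules at ωB97M-V/def2-TZVP//B3LYP-D3(BJ)/def2-SVP in the gas phase for the bromo member, 15.6 kcal/mol, is lower than that for the cyano member, 18.5 kcal/mol. As for the size of the gap, the blind forecast of 1.5 kcal/mol for the gap by which the bromo member would lie below the other, both barriers taken in electronic energy above the separated molecules at ωB97M-V/def2-TZVP//B3LYP-D3(BJ)/def2-SVP in the gas phase, came out 1.4 kcal/mol too small, which counts as a hit. From one member to the other, the barrier in electronic energy above the separated molecules at ωB97M-V/def2-TZVP//B3LYP-D3(BJ)/def2-SVP in the gas phase of the bromo member lies 2.9 kcal/mol below that of the cyano member.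

How far have the bonds come at each saddle point? For this, the bond orders are of Wiberg's kind, in the IAO basis, at B3LYP-D3(BJ)/def2-SVP. The bond next to the varied group is C1-C7, and the share of its change in bond order that C1-C7 has made at the transition state of the bromo member, 30%, is smaller than that at the transition state of the cyano member, 36%. Within one member, at the transition state of the bromo member, C4-C2 is further along than C1-C7. Elsewhere, the two members are about the same in the mean share of their change in bond order that the two forming bonds have made and the share of its change in bond order that C4-C2 has made, all at the transition state.

How evenly do the bonds change? In the calculation, the synchronicity at the transition state of the bromo member, 0.71, is smaller than that at the transition state of the cyano member, 0.81. On its place along the path, the transition state is central in both members.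

Where does the step end? The reaction energy in electronic energy between the separate, relaxed molecules of the two sides at ωB97M-V/def2-TZVP//B3LYP-D3(BJ)/def2-SVP in the gas phase for the bromo member, -18.3 kcal/mol, is lower than that for the cyano member, -15.0 kcal/mol.

Finally the geometries' own level: the barrier in electronic energy above the separated molecules at B3LYP-D3(BJ)/def2-SVP in the gas phase for the bromo member, 11.1 kcal/mol, is lower than that for the cyano member, 14.2 kcal/mol.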